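`[CH:1]#[N+:3][S-:9].C/[CH:5]=[N:8]/c1ccccc1>>C[C@H:5]1[S:9][N:3]=[CH:1][N:8]1c1ccccc1`

`C[C:1]#[N+:3][S-:9].C/[CH:5]=[N:8]/c1ccccc1>>C[C:1]1=[N:3][S:9][C@@H:5](C)[N:8]1c1ccccc1`

The pair shown is made of two reactions of a single class: from left to right as drawn, a 1,3-dipolar cycloaddition of a nitrile sulfide to an imine each time.

The single change between the two reactions stands on C1: the hydrogen member carries a hydrogen atom there, the methyl member a methyl group. Each left-hand side holds two separate molecules. One is the nitrile sulfide, a chain of C1, N3 and S9 with a triple bond C1-N3, a formal positive charge on N3 and a formal negative charge on S9. The other is the imine, identical in both members, with a double bond N8-C5, a methyl group on C5 and a phenyl ring on N8. Each right-hand side holds one neutral molecule with a five-membered ring. Its ring atoms, in sequence, are C1, N3, S9, C5 and N8. In both reactions two bonds form, C1-N8 and S9-C5. C1-N3 drops to a double bond, N8-C5 drops to a single bond, and the formal charges are gone. The changed group sits directly on an atom whose bonds change, on both sides: on the left on C1 at the end of the triple bond, on the right on C1 as the ring carbon between N3 and N8.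

Reaction energies are ranked with their signs, the more negative being the lower, and not ranked at 1.0 kcal/mol or less apart; reactants and products keep the structures optimised at B3LYP-D3(BJ)/def2-SVP, at whichever level their energy is computed; both reaction energies are defined alike: the difference between the separate, relaxed molecules of the two sides, with the left-hand side subtracted; neither the kind of energy nor the medium changes: each number is an electronic reaction energy in the gas phase.

The hydrogen member has a reaction energy of -36.4 kcal/mol at B3LYP/def2-SVP, the methyl member one of -29.3 kcal/mol, so that the hydrogen member lies 7.1 kcal/mol lower.

At B3LYP-D3(BJ)/def2-SVP the hydrogen member shows a reaction energy of -44.6 kcal/mol, the methyl member one of -39.4 kcal/mol: a difference of 5.2 kcal/mol, and the hydrogen member lies lower.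

The difference, the methyl member's reaction energy less the hydrogen member's, is what a formal exchange would cost or give: the methyl member's reaction forwards together with the hydrogen member's backwards.

As the level changes, the hydrogen member's reaction energy shifts by -8.2 kcal/mol, the methyl member's by -10.1 kcal/mol; with its sign, the difference is +7.1 kcal/mol before and +5.2 kcal/mol after the change, 1.9 kcal/mol apart.

For 67 pairs from 56 reactions of the class, by size, reaction energies shift by 9.8 kcal/mol in the median and differences change by 1.6 kcal/mol; eight in ten differences change by no more than 2.1 kcal/mol; a lower member can be named at B3LYP/def2-SVP in 47 pairs: at B3LYP-D3(BJ)/def2-SVP the same member is lower in 39, the other in 1, and the call is too close in 7; that count includes this pair.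

In the case of one more pair from this class, take the difference as it stands at B3LYP/def2-SVP and use that value at B3LYP-D3(BJ)/def2-SVP: eight pairs out of ten stay within 2.1 kcal/mol; the ranking is kept in 39 of 47 ranked pairs; one reaction energy alone shifts by 9.8 kcal/mol in the median, at least double the 1.6 kcal/mol of a difference; whether either level is right in itself, these counts do not say.

In this pair the difference changes by 1.9 kcal/mol, within the rule's 2.1 kcal/mol; the ranking is the same both times: the hydrogen member lies lower at B3LYP/def2-SVP and at B3LYP-D3(BJ)/def2-SVP.

How often such an estimate holds was counted on some computed cases of the class; for further cases it may hold less often.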